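We put the step on the board: `C[C:4](c1ccc(OCc2ccc(F)cc2)cc1F)=[O:6].[FeH2:1]<-1<-2(<-[P](CC[NH:7]2CC[P:2]1(C(C)C)C(C)C)(C(C)C)C(C)C)<-[C-]#[O+]>>C[C@H:4](c1ccc(OCc2ccc(F)cc2)cc1F)[O-:6].[FeH+:1]<-1<-2(<-[P:2](CC[NH:7]1CC[P]2(C(C)C)C(C)C)(C(C)C)C(C)C)<-[C-]#[O+]`. We start at the fluorinated ring at the far end of the ketone, step through a methylene group and an ether oxygen into the next ring, which carries its own fluorine, and arrive at C4, which bears a methyl group and a double bond to O6. We cross to the partner and reach Fe1 through N7, which carries H7, and the metal itself carries H1a and H1b. The source of both geometries and energies is a neural network potential, OrbMol v2. The two molecules form one complex at the start. The ligands of Fe1 at the start include carbon monoxide and an amine pincer with two diisopropylphosphino arms. By the drawing, C4-H1a forms, and Fe1-H1a breaks. As drawn, the step is a hydride transfer from iron to a carbonyl carbon, which gives an ion pair. The step ends at an ion pair, in which O6 is held by H7 on N7. The drawing leaves it out, but at the end H1a is still held by Fe1 as well. This is one step of the cycle, from a complex treated as formed. The complex was taken as a singlet throughout.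

The forecaster had the structures, the type of step, the method and a remark on the start, and no number. The forecaster took the hydrides on Fe1 to sit opposite each other, each pushing hard on the bond to the other, which left H1a unusually hydridic on a neutral, electron-rich metal. Carbon monoxide withdrew some density, the forecaster reasoned, yet did not cancel that push. The ring fluorine near C4 and the hydrogen bond from H7 to O6 seemed to activate the ketone, and that bond was thought to tighten as charge built on oxygen. With an outer-sphere transfer that needed no prior contact between ketone and metal, and with the isopropyl groups restricting the approach only slightly, the forecaster settled on a low barrier from the associated minimum. The forecaster judged charge separation in the gas phase costly, but reasoned that a tight ion pair, held by H7 and by attraction to the cationic iron, whose remaining hydride stabilised the open site, together with the trade of a weakened iron-hydride bond for a carbon-hydrogen bond, pointed to a mildly downhill step. The forecaster then reasoned that a low barrier and a favourable step implied an early saddle point, with the forming bond still long and the iron-hydrogen bond stretched only a little.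

OrbMol v2 was fitted to ωB97M-V/def2-TZVPD; a small network taught at this level on similar steps corrected the electronic energies. Electronic energies hold no zero-point energy, and a hydrogen moves in this step. The measure is gas-phase electronic energy, from the first minimum. We find a saddle point 14.3 kcal/mol above the start. Just one starting arrangement and conformer of the partners was followed. The second minimum sits 10.4 kcal/mol above the first. We also write down a barrier that comes to 3.9 kcal/mol for the way back.

We now put the geometry on the board. No bond lengths are given for the start and the end, as too few were checked. C4-H1a is 1.59 Å at the top, and at the top Fe1-H1a measures 1.70 Å. At the top O6···H7 is 1.88 Å, while N7-H7 is 1.03 Å at the top. O6-C4 comes to 1.26 Å at the top. Fe1-H1b is 1.52 Å at the top, and Fe1-N7 is 2.06 Å at the top. At the top Fe1-P2 is 2.22 Å.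

We set the forecast against all this. For the barrier the forecast was 6.0 kcal/mol, 8.3 kcal/mol too low. The guess of -4.0 kcal/mol for end minus start ended up 14.4 kcal/mol too low. The guess for C4-H1a in the transition structure, 1.75 Å, turned out 0.16 Å too long. The guess for Fe1-H1a at the saddle, 1.62 Å, was 0.08 Å too short.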